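Start with the groups around the sulfur in this drawing: `C[C:3]1(C)[C:7](c2ncco2)=[CH:6][CH2:4][S:9]1(=O)=O>>C[C:3](C)=[C:7](c1ncco1)[CH:6]=[CH2:4].O=[S:9]=O`. On the left, a five-membered ring holds S9, which carries two oxygens. C3, on one side of S9, bears two methyl groups. Its neighbour C7 carries an oxazole ring, joined through the ring carbon between nitrogen and oxygen, and C7 is doubly bonded to C6, a ring carbon with one hydrogen. C4, on the other side of S9, is a plain methylene with two hydrogens. The two carbons on sulfur are therefore quite unlike each other: one has two methyl groups, the other has only hydrogens.

On the right, sulfur dioxide stands alone, and C3, C7, C6 and C4 make an open chain. C3-S9 and C4-S9 break in this step. C3-C7 rises to a double bond, C6-C4 rises to a double bond, and C7-C6 drops to a single bond. The step drawn here, read from left to right, is a cheletropic loss of sulfur dioxide from a 3-sulfolene to a diene.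

Anyone planning around this step has plain questions. How high is the barrier? What is the reaction energy? And how far do those numbers differ when the same structures are taken to other levels?

The structures come from one calculation: the saddle point and the minima on both sides were optimised at B3LYP-D3(BJ)/def2-SVP in the gas phase. Every other level here is a single point on those same structures. For what comes next, energies are given in electronic energy at B3LYP-D3(BJ)/def2-SVP in the gas phase and a barrier is counted from the reactant at its lowest located minimum, unless something else is named. The step has a barrier that comes to 23.8 kcal/mol above the reactant at its lowest located minimum, in electronic energy at B3LYP-D3(BJ)/def2-SVP in the gas phase. Going from the ring to the open chain and sulfur dioxide carries a 16.2 kcal/mol reaction energy between the separate, relaxed molecules of the two sides, in electronic energy at B3LYP-D3(BJ)/def2-SVP in the gas phase.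

Now keep the functional and swap the basis set. With that swap, the step has a barrier that comes to 26.5 kcal/mol above the reactant at its lowest located minimum, in electronic energy at B3LYP-D3(BJ)/6-31G(d)//B3LYP-D3(BJ)/def2-SVP in the gas phase. The two sides of the step show an 18.5 kcal/mol reaction energy between the separate, relaxed molecules of the two sides, in electronic energy at B3LYP-D3(BJ)/6-31G(d)//B3LYP-D3(BJ)/def2-SVP in the gas phase. In electronic energy in the gas phase, the change from B3LYP-D3(BJ)/def2-SVP to B3LYP-D3(BJ)/6-31G(d)//B3LYP-D3(BJ)/def2-SVP raises the barrier, counted from the reactant at its lowest located minimum, by 2.7 kcal/mol.

What do the numbers read when that basis set stays and the dispersion correction comes off? The step then has a barrier that comes to 26.2 kcal/mol above the reactant at its lowest located minimum, in electronic energy at B3LYP/6-31G(d)//B3LYP-D3(BJ)/def2-SVP in the gas phase. Its two sides show a 9.4 kcal/mol reaction energy between the separate, relaxed molecules of the two sides, in electronic energy at B3LYP/6-31G(d)//B3LYP-D3(BJ)/def2-SVP in the gas phase. In electronic energy in the gas phase, the change from B3LYP-D3(BJ)/def2-SVP to B3LYP/6-31G(d)//B3LYP-D3(BJ)/def2-SVP raises the barrier, counted from the reactant at its lowest located minimum, by 2.4 kcal/mol.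

The remaining level changes both at once: another functional, another basis set. Here the step has a barrier that comes to 32.6 kcal/mol above the reactant at its lowest located minimum, in electronic energy at M06-2X/6-311+G(d,p)//B3LYP-D3(BJ)/def2-SVP in the gas phase. Ring and products show a 20.5 kcal/mol reaction energy between the separate, relaxed molecules of the two sides, in electronic energy at M06-2X/6-311+G(d,p)//B3LYP-D3(BJ)/def2-SVP in the gas phase. In electronic energy in the gas phase, the change from B3LYP-D3(BJ)/def2-SVP to M06-2X/6-311+G(d,p)//B3LYP-D3(BJ)/def2-SVP raises the barrier, counted from the reactant at its lowest located minimum, by 8.8 kcal/mol.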